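`CC[C@@H:9](CC(C)C)[C:1](=O)[CH:7]=[N+:5]=[N-:6]>>CC[C@@H:9](CC(C)C)[CH:7]=[C:1]=O.[N:5]#[N:6]`

`CC[C@@H:9](C(F)(F)F)[C:1](=O)[CH:7]=[N+:5]=[N-:6]>>CC[C@@H:9](C(F)(F)F)[CH:7]=[C:1]=O.[N:5]#[N:6]`

Each of the two reactions drawn here, read from left to right, is a Wolff rearrangement.

Both reactions share one reacting core. In the isobutyl member and in the trifluoromethyl member alike, the starting molecule is an alpha-diazo ketone: the carbonyl carbon C1 is bonded to the oxygen, to the diazo carbon C7 and to C9, and C7 carries one hydrogen and the nitrogen pair N5 and N6. C9 is a stereocentre with a hydrogen, an ethyl group and one further group. In the same step of each reaction, C9-C7 forms, C9-C1 breaks and C7-N5 breaks. C1-C7 rises to a double bond, and N5-N6, drawn double in the reactant, is drawn triple in the product. The one change between the members is the further group on C9: an isobutyl group in the isobutyl member, a trifluoromethyl group in the trifluoromethyl member. This group sits directly on an atom that gains one bond and loses another; it is bonded to neither C1 nor C7, and its own bonds stay as drawn. Each reaction gives two products: a ketene, in which C7 carries C9 and a hydrogen and is double-bonded to C1, with C1 double-bonded to the oxygen, and dinitrogen, made up of N5 and N6.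

Both media use one set of geometries, optimised in the gas phase; electronic energy and the level B3LYP-D3(BJ)/def2-SVP apply to every barrier here; the zero of both barriers is the reactant at its lowest located minimum; no lower barrier is named where the two lie within 1.0 kcal/mol. In the gas phase the barrier is 41.8 kcal/mol for the isobutyl member and 44.4 kcal/mol for the trifluoromethyl member; between the two lies a gap of 2.6 kcal/mol, the isobutyl member being the lower. In a conductor-like polarizable continuum model of toluene the calculation gives 41.6 kcal/mol for the isobutyl member and 44.0 kcal/mol for the trifluoromethyl member: the two lie 2.4 kcal/mol apart, and the isobutyl member has the lower barrier. From the gas phase to the conductor-like model of toluene the isobutyl member's barrier moves by -0.2 kcal/mol and the trifluoromethyl member's by -0.4 kcal/mol; the trifluoromethyl member's barrier less the isobutyl member's makes a gap of +2.6 kcal/mol before the change and of +2.4 kcal/mol after, a move of 0.2 kcal/mol. For the 65 pairs counted in this class, which 69 reactions make up, a single barrier moves by a median of 0.3 kcal/mol, the gap of a pair by a median of 0.2 kcal/mol, signs left aside; eight of ten gaps stay within 0.3 kcal/mol; of the 24 pairs whose gap is called in the gas phase, the order in the conductor-like model of toluene is the same in 23, the reverse in none and too close to call in 1; this pair is one of those counted. Where a further pair of the class comes in, take the gap in the gas phase as the estimate of the gap in the conductor-like model of toluene, usually to within 0.3 kcal/mol; a barrier by itself moves by 0.3 kcal/mol in the median, more than a gap (0.2 kcal/mol) but less than twice as far; these numbers leave aside how near the continuum model comes to the truth. With 0.2 kcal/mol, the move of this pair's gap lies within the allowance of 0.3 kcal/mol; the pair's order holds: the isobutyl member has the lower barrier in the gas phase and in the conductor-like model of toluene.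

How often such an estimate holds was counted on some computed cases of the class; for further cases it may hold less often.

On the same geometries the more reliable ωB97M-V/def2-TZVP gives gas-phase barriers of 33.7 kcal/mol for the isobutyl member and 34.0 kcal/mol for the trifluoromethyl member. By those values the two barriers are too close to rank. In toluene, by the same solvent shifts as above, they become 33.5 kcal/mol for the isobutyl member and 33.6 kcal/mol for the trifluoromethyl member, so there the two barriers are too close to rank.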